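Seeing `[CH2:3]=[NH+:9][CH2-:7].C/[CH:1]=[CH:2]/C1OCCO1>>C[C@@H:1]1[CH2:3][NH:9][CH2:7][C@H:2]1C1OCCO1`, the forecaster thought of a very reactive dipole. Here is what the drawing shows. The chain C3, N9, C7 has a formal plus on N9 and a formal minus on C7, with one hydrogen on N9 and two on each carbon end. On the other side, the C1-C2 double bond has a methyl group on C1 and, on C2, a five-membered ring holding two oxygens. Two bonds must form, C3-C1 and C7-C2, and they close a new five-membered ring of C1, C2, C3, N9 and C7. The ring with the two oxygens stays on C2 in the product.

As drawn, from left to right, this step is a 1,3-dipolar cycloaddition of an azomethine ylide to an alkene. Partner A is `[CH2:3]=[NH+:9][CH2-:7]`, which bears C3, C7 and N9, and partner B is `C/[CH:1]=[CH:2]/C1OCCO1`, which bears C1 and C2.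

The forecaster reasoned that a dipole this simple would be very high in energy and very nucleophilic. Neither alkene substituent was thought to activate the double bond strongly. The forecaster expected a barrier beneath those of stabilized ylides. It thought that the 1,2-disubstitution and the lost conjugation with the acetal oxygens would raise that barrier somewhat above the value for an unsubstituted alkene, but it was mistaken about the conjugation: a saturated carbon separates those oxygens from the double bond, so there is none to lose. Both forming bonds should still be long at the transition state, and that transition state should be early. The acetal-bearing carbon C2 was thought to be the slightly more electrophilic end of the alkene, which is probably mistaken, as the withdrawing acetal and the donating methyl should make C1 that end. The forecaster expected C7-C2 to be marginally shorter than C3-C1, with a small difference between them.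

Now the calculation, beginning with the energies. For these notes, unless the sentence names something else, read every energy as electronic energy at ωB97M-V/def2-TZVP on geometries from B3LYP-D3(BJ)/def2-SVP in the gas phase and every barrier as measured from the separated molecules. Across the whole step, the two sides of the equation are separated by a reaction energy of -75.8 kcal/mol between the separate, relaxed molecules of the two sides, in electronic energy at ωB97M-V/def2-TZVP//B3LYP-D3(BJ)/def2-SVP in the gas phase. The path has a single stage, and its saddle point carries a single imaginary frequency of 233i cm-1.

On the orbital side, the gap from the HOMO of partner B to the LUMO of partner A at B3LYP-D3(BJ)/def2-SVP, 7.0 eV, is larger than the gap from the HOMO of partner A to the LUMO of partner B at B3LYP-D3(BJ)/def2-SVP, 4.7 eV. Getting the partners into shape costs 5.3 kcal/mol of electronic energy to distort partner A into its transition-state shape at B3LYP-D3(BJ)/def2-SVP in the gas phase. Partner B needs 6.3 kcal/mol of electronic energy to distort partner B into its transition-state shape at B3LYP-D3(BJ)/def2-SVP in the gas phase. Set against these stands an electronic interaction energy of -17.2 kcal/mol between the two distorted partners at the transition state at B3LYP-D3(BJ)/def2-SVP in the gas phase.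

Next, the height of the saddle point, counted two ways. The calculation gives a barrier of 4.7 kcal/mol above the complex of the two partners, in electronic energy at ωB97M-V/def2-TZVP//B3LYP-D3(BJ)/def2-SVP in the gas phase. The second count comes to a barrier of -2.5 kcal/mol above the separated molecules, in electronic energy at ωB97M-V/def2-TZVP//B3LYP-D3(BJ)/def2-SVP in the gas phase. The blind forecast of 14.0 kcal/mol for the barrier in electronic energy above the separated molecules at ωB97M-V/def2-TZVP//B3LYP-D3(BJ)/def2-SVP in the gas phase proved 16.5 kcal/mol too high. The separated molecules first bind to a complex that lies 7.2 kcal/mol below them; the saddle point lies above that complex and below the separated molecules: hence the minus sign.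

On to the geometry. The optimised structure has a C3-C1 distance of 2.51 Å at the transition state. The forecast of 2.28 Å for C3-C1 proved 0.23 Å too short. The other forming bond stands at a C7-C2 distance of 2.55 Å. The forecast of 2.22 Å for C7-C2 proved 0.33 Å too short. Then the motion across the saddle point. C3-C1 makes up 57% of the stretching of the two forming bonds in the imaginary mode, and C7-C2 makes up 43% of the stretching of the two forming bonds in the imaginary mode.

Last comes electronic change, and a definition to keep in mind for it: the bond orders are of Wiberg's kind, in the IAO basis and the charges are IAO charges, at B3LYP-D3(BJ)/def2-SVP. At one carbon end of the ylide the charges are C3 with a charge of -0.39 e at the reactant end of the path and C3 with a charge of -0.30 e at the transition state. The other carbon end has C7 with a charge of -0.39 e at the reactant end of the path and C7 with a charge of -0.30 e at the transition state. On the alkene, the pair for its methyl-bearing carbon is C1 with a charge of -0.09 e at the reactant end of the path and C1 with a charge of -0.13 e at the transition state. The existing bonds stand at a bond order of 1.37 for C3-N9, a bond order of 1.36 for N9-C7 and a bond order of 1.66 for C1-C2. The new bonds show a bond order of 0.23 for C3-C1 and a bond order of 0.20 for C7-C2. On average the two forming bonds stand at 22% of their change in bond order. On the character of the saddle point, the blind forecast that the transition state would be early holds: this is an early transition state.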